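`CC(C)(C)[C:8](/[CH:7]=[CH:6]\[O:4][C:1](C)=O)=[O:3]>>CC(C)(C)/[C:8](=[CH:7]/[CH:6]=[O:4])[O:3][C:1](C)=O`

`C[C:1](=O)[O:4]/[CH:6]=[CH:7]\[C:8](c1ccccn1)=[O:3]>>C[C:1](=O)[O:3]/[C:8](c1ccccn1)=[CH:7]\[CH:6]=[O:4]`

The pair shown is made of two reactions of a single class: from left to right as drawn, a 1,5-shift of an acyl group between the two oxygens of an enol ester of a 1,3-dicarbonyl compound each time.

Same in the tert-butyl member and the 2-pyridyl member: a five-atom chain O3, C8, C7, C6, O4 and one acetyl group, whose carbonyl carbon is C1. Left-hand side of each member: a ketone at C8 with O3 as its carbonyl oxygen, and an enol ester through O4, which stands on C6 and carries the acetyl group. Right-hand side of each member: an aldehyde at C6 with O4 as its carbonyl oxygen, and an enol ester through O3, which stands on C8 and carries the acetyl group. Bond changes, told once for both: O3-C1 forms and O4-C1 breaks. C8-C7 rises to a double bond and C6-O4 rises to a double bond, while O3-C8 drops to a single bond and C7-C6 drops to a single bond. The one group that differs stands on C8: the tert-butyl member has a tert-butyl group there, bonded through its quaternary carbon, and the 2-pyridyl member has a 2-pyridyl group, bonded through the ring carbon next to the ring nitrogen. C8 is one of the atoms whose bonds change. The group sits directly on that atom on both sides of each reaction.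

One definition serves both members: right-hand side less left-hand side, taken between the reactant and the product, each at its lowest located minimum; what is compared throughout is the reaction energy at B3LYP-D3(BJ)/def2-SVP in the gas phase; lower means further towards the negative; at 1.0 kcal/mol or less apart, two reaction energies are too close to call; the structures of reactants and products were optimised once, at B3LYP-D3(BJ)/def2-SVP, and their harmonic frequencies come from that level too; the zero-point-corrected energy of a molecule is its electronic energy together with what its harmonic vibrations hold at absolute zero.

In electronic energy the tert-butyl member shows a reaction energy of 0.4 kcal/mol, the 2-pyridyl member one of 2.0 kcal/mol: a difference of 1.6 kcal/mol, and the tert-butyl member lies lower.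

Taken in the zero-point-corrected energy, the reaction energy is 0.4 kcal/mol in the tert-butyl member's case and 1.5 kcal/mol in the 2-pyridyl member's: the tert-butyl member is lower in reaction energy by 1.1 kcal/mol.

On paper, the 2-pyridyl member's reaction forwards and the tert-butyl member's backwards add up to an exchange, whose energy is the 2-pyridyl member's reaction energy less the tert-butyl member's.

As the kind of energy changes, the tert-butyl member's reaction energy shifts by 0.0 kcal/mol, the 2-pyridyl member's by -0.5 kcal/mol; that takes the difference from +1.6 kcal/mol to +1.1 kcal/mol: a change of 0.5 kcal/mol.

For 294 pairs from 224 reactions of the class, by size, reaction energies shift by 0.3 kcal/mol in the median and differences change by 0.1 kcal/mol; eight in ten differences change by no more than 0.3 kcal/mol; ranking is possible in electronic energy for 76 pairs: in the zero-point-corrected energy the ranking comes out the same in 69, opposite in none, too close to call in 7; that count includes this pair.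

On a further pair from this class, no correction is applied: the difference in electronic energy is taken over in the zero-point-corrected energy, and eight times out of ten that misses by 0.3 kcal/mol or less; of the 76 ranked pairs the ranking survives in 69; for a single reaction energy the median shift is 0.3 kcal/mol, two times the difference's 0.1 kcal/mol or more; the 0.3 kcal/mol reflects how the differences scatter, not how accurate the harmonic treatment is.

This pair: a change of 0.5 kcal/mol in the difference, outside the 0.3 kcal/mol that covers eight pairs in ten; the ranking is the same both times: the tert-butyl member lies lower in electronic energy and in the zero-point-corrected energy.

How often such an estimate holds was counted on some computed cases of the class; for further cases it may hold less often.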